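`[cH:1]1[c:5](-[c:7]2[c:4]3c(oc([cH:2]3)-c3c4c(sc3)cncc4)c(n[cH:8]2)N)[c:3](C#N)nn1C`
`C(C)n1cnc2c(cnnc21)-c1cc[c:15]([c:16](-[c:13]2[c:12](OC)cc(S(=O)(CC)=O)c[cH:10]2)[cH:11]1)[C:14]#N`

The part that moves is a single bond between two aromatic rings: C7-C5 in molecule A, `[cH:1]1[c:5](-[c:7]2[c:4]3c(oc([cH:2]3)-c3c4c(sc3)cncc4)c(n[cH:8]2)N)[c:3](C#N)nn1C`, and C16-C13 in molecule B, `C(C)n1cnc2c(cnnc21)-c1cc[c:15]([c:16](-[c:13]2[c:12](OC)cc(S(=O)(CC)=O)c[cH:10]2)[cH:11]1)[C:14]#N`. The step, each time, is the passage of two joined aromatic rings through a common plane. The two axes share one feature at once: a cyano group sits on a carbon beside the bond, and each ring has a hydrogen-bearing carbon beside the bond. They part in the rings themselves. In molecule A a five-membered ring with two adjacent nitrogens, one of them methylated, meets a six-membered ring containing a single nitrogen, and that ring is fused to a furan. In molecule B two separate benzene rings meet. The energies and geometries were computed with OrbMol v2, which is a neural network potential. Away from the axis both structures carry further groups. The furan of molecule A bears a thiophene fused to a pyridine, and its six-membered ring holds an amino group next to the ring nitrogen. The cyano-bearing ring of molecule B is joined, at the position beside C11, to a fused imidazole and pyridazine system with an ethyl group on nitrogen, while the other benzene ring carries an ethylsulfonyl group opposite the axis. Two pairs of ring neighbours meet at the top of each rotation, and these are the atoms to read first.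

On the five-membered ring of molecule A, C3 and C1 flank C5, and each is bonded onward to one of the two nitrogens. Next to the axis of molecule A, C8 bears a hydrogen, C4 belongs to a fused ring, C1 bears a hydrogen and C3 bears a cyano group. Going through the plane brings C4 of molecule A past C1 and C8 past C3. The angle between the two ring planes of molecule A moves from about 40° through 0° at the top to about 40°. At the top, where C4 of molecule A meets C1, H2···H1 is down to 2.01 Å. Gas-phase electronic energy is meant, counted from the starting form. Carrying this ring pair over the top costs a barrier of 2.0 kcal/mol for molecule A. A single starting conformer stands behind each barrier. End minus start of molecule A comes to 0.2 kcal/mol, and the two count as level. The potential approximates ωB97M-V/def2-TZVPD.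

The second axis is read the same way, with C11 and C15 flanking C16 on one benzene ring and C10 and C12 flanking C13 on the other. Around C16-C13 of molecule B, C11 bears a hydrogen, C15 bears a cyano group, C10 bears a hydrogen and C12 bears a methoxy group. At the top C15 of molecule B faces C10 and C11 faces C12. At the top the twist of one ring against the other of molecule B comes to 1°; it is about 60° at the outset and about 55° at the finish. At the top, where C15 of molecule B meets C10, C14···H10 is down to 2.07 Å. The same passage here requires a barrier of 10.6 kcal/mol for molecule B. Counted from the start, the final form of molecule B is 1.2 kcal/mol higher.

Which of the two axes demands the greater energy at the top? Molecule B has the higher barrier, 8.6 kcal/mol above that of molecule A. The ring pairs and the groups at the axis stand apart in the two drawings, and the remote substituents differ as well. These are different molecules, so a gap in barrier need not come from the axis alone. Each path was followed once, from the outset across the top to the finish. Each molecule has one computed saddle point here, and others may exist.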